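How does this allylic imidate turn into its amide, and what barrier does the calculation give for that step?

Begin with the groups on the drawing: `FC(F)(F)c1ccc([C@@H:7]([CH:4]=[CH2:5])[O:2][C:8](C(Cl)(Cl)Cl)=[NH:1])cc1>>FC(F)(F)c1ccc(/[CH:7]=[CH:4]/[CH2:5][NH:1][C:8](C(Cl)(Cl)Cl)=[O:2])cc1`. As drawn, from left to right, this step is a [3,3]-sigmatropic rearrangement of an allylic imidate to an amide (the Overman type).

On the left, C7 is a stereocentre. It bears one hydrogen, a benzene ring with a trifluoromethyl group at the para position, the oxygen O2 and the alkene carbon C4. C4 carries one hydrogen and is joined by a double bond to C5, a methylene end. O2 links C7 to C8, the imidate carbon. C8 bears a trichloromethyl group and a double bond to N1, and N1 carries one hydrogen. Read along the molecule, the reacting atoms make a chain: N1, C8, O2, C7, C4, C5. Its two ends, N1 and C5, are unbonded in the reactant.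

The new bond is N1-C5, which forms between those two ends. O2-C7 breaks in the same step, and the oxygen parts from the carbon that bears the benzene ring. C8-O2 rises to a double bond and N1-C8 drops to a single bond, which gives an amide unit that still carries the trichloromethyl group on C8. C7-C4 rises to a double bond and C4-C5 drops to a single bond. The alkene now stands next to the benzene ring, drawn trans, and C7 is no longer a stereocentre. C5 is now a methylene between N1 and C4, and N1 keeps its hydrogen as the amide nitrogen.

At the saddle point the reacting atoms form a ring of six atoms, a chair.

Barriers from the reactant at its lowest located minimum, in electronic energy, in the gas phase, on geometries optimised at B3LYP-D3(BJ)/def2-SVP.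

From B3LYP-D3(BJ)/def2-SVP to B3LYP-D3(BJ)/def2-TZVP this step's barrier goes from 27.4 kcal/mol to 25.7 kcal/mol: by -1.7 kcal/mol.

That move has a median of -1.3 kcal/mol in its class (122 steps computed alike) and runs from -2.5 kcal/mol to -0.2 kcal/mol in eight of ten: this step lies inside that span.

In eight of ten or more of these steps the class's median, added to the barrier at B3LYP-D3(BJ)/def2-SVP, gave the barrier at B3LYP-D3(BJ)/def2-TZVP to within 1.2 kcal/mol: on a next step of the class computed alike allow for that much.

On this step itself 27.4 kcal/mol with the median added gives 26.1 kcal/mol, 0.4 kcal/mol from the 25.7 kcal/mol at B3LYP-D3(BJ)/def2-TZVP: within that allowance; without the median added the miss is 1.7 kcal/mol; this step is itself among the 122 steps counted. On the same geometries the more reliable ωB97M-V/def2-TZVP gives this step a barrier of 34.3 kcal/mol.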